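Student: How does this azide join this alkyne, and what happens along the path from one side of the arrow to the other?

Tutor: Let us read the drawing together: `O=[N+]([O-])c1ccc([N:8]=[N+:3]=[N-:6])cc1.CC(=O)[C:7]#[CH:4]>>CC(=O)[c:7]1[n:6][n:3][n:8](-c2ccc([N+](=O)[O-])cc2)[cH:4]1`. In the azide the chain of nitrogens runs N8, N3, N6. N8 carries the benzene ring, and that ring has a nitro group at the position opposite N8. N3, in the middle, carries the formal plus charge. N6, at the tip, carries the formal minus charge and has no group on it. In the alkyne the triple bond joins C4 and C7. C4 carries a hydrogen. C7 carries the acetyl group, which puts a carbonyl carbon right next to C7.

Now look at the other side of the arrow. The product holds a ring of five atoms. Going around it, N8 is joined to C4, C4 to C7, C7 to N6, N6 to N3, and N3 back to N8. The benzene ring is still on N8, the acetyl group is still on C7, and the hydrogen is still on C4. The drawing therefore asks for two new bonds, N8-C4 and N6-C7. Every atom of both reactants stands in the one product.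

The step drawn here, read from left to right, is a 1,3-dipolar cycloaddition of an azide to an alkyne.

The drawing alone leaves the energies and the timing open, so we walk the path from the reactant end. Two conventions come next. Unless something else is named, an energy here is an electronic energy at B3LYP-D3(BJ)/def2-SVP in the gas phase and a barrier is counted from the complex of the two partners. Bond orders are Wiberg bond orders in the IAO basis.

Keep your eye on the pairs N8 with C4 and N6 with C7: at 4% of the stretch of the path in which the bonds change, the electronic energy at B3LYP-D3(BJ)/def2-SVP in the gas phase is 15.1 kcal/mol above the complex of the two partners, with N8-C4 at 2.40 Å (bond order 0.09), N6-C7 at 2.59 Å (0.06).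

How high is the barrier to joining these atoms? The calculation gives a barrier of 20.9 kcal/mol at B3LYP-D3(BJ)/def2-SVP in the gas phase, in electronic energy, above the complex of the two partners, and beside it stands a barrier of 24.0 kcal/mol at ωB97M-V/def2-TZVP//B3LYP-D3(BJ)/def2-SVP in the gas phase, in electronic energy, above the complex of the two partners.

Where on the path does the transition state lie? The transition state is reached at 33% of the stretch of the path in which the bonds change.

And how much of the bond change has happened by then? The two forming bonds have made 22% of their change in bond order at the transition state, on average: by that measure (under 40% early, over 60% late) it is early; where it lies on the way, in per cent of the stretch, is another measure.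

Do N8-C4 and N6-C7 change together, or one after the other? Along the path N8-C4 and N6-C7 change together.

At the transition state itself, which of the two has come further? N8-C4 and N6-C7 are about equally far along at the transition state.

At what point of the stretch is each of them half changed? N8-C4 is half changed at 58% of the stretch of the path in which the bonds change; N6-C7 is half changed at 58% of that stretch.

Return now to N8-C4 and N6-C7: at 99% of the stretch of the path in which the bonds change, the electronic energy at B3LYP-D3(BJ)/def2-SVP in the gas phase is 42.6 kcal/mol below the complex of the two partners, with N8-C4 at 1.45 Å (bond order 1.17), N6-C7 at 1.40 Å (1.25). At 99% of that stretch the path is not yet at its end: the energy there lies 24.4 kcal/mol above the minimum at the product end of the path. In the calculation, the step has a -67.0 kcal/mol reaction energy at B3LYP-D3(BJ)/def2-SVP in the gas phase, in electronic energy, between the minima at the two ends of the path.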